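In `[H]/N=C/[CH2:2][O:1][CH2:9][CH2:4]C` the carbon C2 sits between the imine carbon and the ether oxygen O1 and carries the hydrogen H2. On the other side of O1 stands the methylene carbon C9, joined to C4, the second carbon of a propyl chain that ends in a methyl group.

What has to happen to reach `[H]/N=C/[CH-:2][O+:1]=[CH2:9]` and `C[CH3:4]`? The whole step is `[H]/N=C/[CH2:2][O:1][CH2:9][CH2:4]C>>[H]/N=C/[CH-:2][O+:1]=[CH2:9].C[CH3:4]`. C2-H2 breaks and C4-H2 forms, so the hydrogen passes from the carbon beside the imine to the chain. C9-C4 breaks, and C4 leaves with its methyl group as ethane. C9-O1 rises to a double bond, with a positive formal charge drawn on O1 and a negative one on C2. At the saddle point the reacting atoms C2, H2, C4, C9 and O1 form a ring of five atoms.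

Where do the structures come from? The saddle point and the minima on both sides of it were optimised at B3LYP-D3(BJ)/def2-SVP; each other level takes these structures as they stand.

How are the energies to be read? In this text, what follows is electronic energy at B3LYP-D3(BJ)/def2-SVP in the gas phase wherever nothing else is named, with each barrier counted from the minimum at the reactant end of the path.

What does the dispersion term do to the climb? The calculation gives that at B3LYP-D3(BJ)/def2-SVP, in electronic energy, the D3(BJ) dispersion term lowers the barrier, counted from the minimum at the reactant end of the path, by 1.2 kcal/mol.

How does the barrier move on going to the other two levels? The calculation gives that, set against B3LYP-D3(BJ)/def2-SVP, M06-2X/def2-TZVP//B3LYP-D3(BJ)/def2-SVP raises the barrier, counted from the minimum at the reactant end of the path, by 6.7 kcal/mol, both in electronic energy in the gas phase. For the remaining level the calculation gives that, set against B3LYP-D3(BJ)/def2-SVP, ωB97M-V/def2-TZVP//B3LYP-D3(BJ)/def2-SVP raises the barrier, counted from the minimum at the reactant end of the path, by 7.0 kcal/mol, both in electronic energy in the gas phase.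

How high, then, is the barrier itself at each level? According to the calculation, keeping the structures of the saddle point and of the minima on both sides as B3LYP-D3(BJ)/def2-SVP gave them, the barrier in electronic energy above the minimum at the reactant end of the path in the gas phase is 82.0 kcal/mol at B3LYP-D3(BJ)/def2-SVP, 83.3 kcal/mol at B3LYP/def2-SVP, 88.7 kcal/mol at M06-2X/def2-TZVP and 89.0 kcal/mol at ωB97M-V/def2-TZVP.

And what separates the two ends of the path? At the geometry's own level the calculation gives a reaction energy of 47.1 kcal/mol in electronic energy between the minima at the two ends of the path at B3LYP-D3(BJ)/def2-SVP in the gas phase. With the dispersion term left out it gives a reaction energy of 46.5 kcal/mol in electronic energy between the minima at the two ends of the path at B3LYP/def2-SVP//B3LYP-D3(BJ)/def2-SVP in the gas phase. Next comes a reaction energy of 56.0 kcal/mol in electronic energy between the minima at the two ends of the path at M06-2X/def2-TZVP//B3LYP-D3(BJ)/def2-SVP in the gas phase. The list closes with a reaction energy of 57.4 kcal/mol in electronic energy between the minima at the two ends of the path at ωB97M-V/def2-TZVP//B3LYP-D3(BJ)/def2-SVP in the gas phase.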